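`C/[N:1]=[N+:8](\C)[N-:9]C(=O)C(F)(F)F.CC(=O)O[CH:4]=[CH2:2]>>CC(=O)O[C@H:4]1[N:9](C(=O)C(F)(F)F)[N:8](C)[N:1](C)[CH2:2]1`

`COC(=O)[N-:9]/[N+:8](C)=[N:1]/C.CC(=O)O[CH:4]=[CH2:2]>>COC(=O)[N:9]1[N:8](C)[N:1](C)[CH2:2][C@@H:4]1OC(C)=O`

The two reactions shown share their class: either one, taken from left to right as drawn, is a 1,3-dipolar cycloaddition of an azimine to an alkene.

In both the trifluoroacetyl member and the methoxycarbonyl member, the atoms to track are the same five: N1, N8 and N9 of the azimine, C2 and C4 of the alkene. The left-hand side of each holds two separate molecules. One is the azimine, with N1 double-bonded to N8, a formal plus charge on N8 and a formal minus charge on N9. The other is the alkene, with C2 double-bonded to C4 and an acetoxy group on C4. The right-hand side of each holds one molecule, a five-membered ring of N1, N8, N9, C4 and C2. New on the right are two bonds: N1-C2 forms and N9-C4 forms. N1-N8 drops to a single bond, and so does C2-C4. The formal charges on N8 and N9 are gone.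

The one change from member to member is the group on N9: trifluoroacetyl in the trifluoroacetyl member, methoxycarbonyl in the methoxycarbonyl member. On the left-hand side it sits on the negatively charged end of the azimine, and on the right-hand side on the ring atom N9, bonded to C4 and N8. That puts the group directly on an atom whose bonds change, on both sides. Its carbonyl carbon is attached to N9 in both members, and that carbon carries a trifluoromethyl group in one and a methoxy group in the other.

The structures of reactants and products were optimised once, at B3LYP-D3(BJ)/def2-SVP, and both levels use them; two reaction energies within 1.0 kcal/mol of each other are too close to call; otherwise the more negative one is named as the lower; a reaction energy is, for both members, the difference between the separate, relaxed molecules of the two sides, left-hand side subtracted from right-hand side; only the level changes; the reaction energies stay electronic and in the gas phase. The trifluoroacetyl member has a reaction energy of -50.0 kcal/mol at B3LYP-D3(BJ)/def2-SVP, the methoxycarbonyl member one of -50.1 kcal/mol; the two differ by 0.1 kcal/mol: too close to call. Taken at ωB97M-V/def2-TZVP, the reaction energy is -51.4 kcal/mol in the trifluoroacetyl member's case and -53.1 kcal/mol in the methoxycarbonyl member's; the difference comes to 1.7 kcal/mol, and the lower value belongs to the methoxycarbonyl member. The difference, the methoxycarbonyl member's reaction energy less the trifluoroacetyl member's, is itself a reaction energy: that of a formal exchange, the methoxycarbonyl member's reaction run forwards and the trifluoroacetyl member's run backwards. Putting ωB97M-V/def2-TZVP in place of B3LYP-D3(BJ)/def2-SVP shifts the trifluoroacetyl member's reaction energy by -1.4 kcal/mol and the methoxycarbonyl member's by -3.0 kcal/mol; with its sign, the difference is -0.1 kcal/mol before and -1.7 kcal/mol after the change, 1.6 kcal/mol apart. The count for this class covers 289 pairs built from 214 reactions: a reaction energy shifts by 1.4 kcal/mol in the median, a difference by 0.8 kcal/mol (sizes only); eight in ten differences change by 1.4 kcal/mol at most; a lower member is named at B3LYP-D3(BJ)/def2-SVP in 224 pairs; at ωB97M-V/def2-TZVP that member stays lower in 203, gives way in none, and the call is too close in 21; the pairs counted for the class include this pair. For a pair of the class that was not counted, the difference at B3LYP-D3(BJ)/def2-SVP is kept as the estimate at ωB97M-V/def2-TZVP, with 1.4 kcal/mol either way covering eight cases out of ten; of the 224 ranked pairs the ranking survives in 203; for a single reaction energy the median shift is 1.4 kcal/mol: above a difference's 0.8 kcal/mol, yet under twice that; the counts compare one setting with the other and give no verdict on either level. Held against that rule, this pair's difference changes by 1.6 kcal/mol, outside the rule's 1.4 kcal/mol; and a ranking is possible at ωB97M-V/def2-TZVP (the methoxycarbonyl member lower) but not at B3LYP-D3(BJ)/def2-SVP.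

How often such an estimate holds was counted on some computed cases of the class; for further cases it may hold less often.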